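`[Cl:1][C:6][Cl:9].c1ccc([C:4]#[C:8]C2OCCO2)cc1`

Study notes on one carbene step. Reading the drawing: C6 carries the two chlorines, Cl1 and Cl9, and nothing else. C4 and C8 are the two ends of the triple bond. C4 bears the phenyl ring. C8 bears the dioxolane ring, a five-membered ring with two oxygens. As drawn: `[Cl:1][C:6][Cl:9].c1ccc([C:4]#[C:8]C2OCCO2)cc1>>c1ccc([C:4]2=[C:8](C3OCCO3)[C@@:6]2([Cl:1])[Cl:9])cc1`

The step drawn here, read from left to right, is an addition of a singlet carbene to an alkyne (a cyclopropene forms).

Two bonds form, C6-C4 and C6-C8. Cl1 and Cl9 stay on C6 in the drawn product, the phenyl ring stays on C4 and the dioxolane ring stays on C8. The product holds a three-membered ring.

What should happen, judging from the structures alone? The forecaster pictured C6 pulling electrons out of the C4-C8 pi bond into its empty orbital. It expected one transition state and a single stage, with both new bonds closing in one continuous descent past the saddle. The forecaster reasoned that the electrophilic carbene would seek C8 first, since that would leave positive character on C4 for the phenyl ring to spread. It concluded that C6-C8 would form before C6-C4. The forecaster judged that a triple bond would give up electrons less readily than a double bond. It assumed that counting from the complex of the two partners would add to the climb. A real barrier should result. The forecaster expected an exothermic addition with an early transition state.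

Now the path. The level is B3LYP-D3(BJ)/def2-SVP in the gas phase and the energies are given in electronic energy, unless something else is named; a barrier is counted from the complex of the two partners. For the bookkeeping on bonds, the bond orders are of Wiberg's kind, in the IAO basis.

Take C6-C4 and C6-C8 here: 2% into the stretch of the path in which the bonds change, the electronic energy at B3LYP-D3(BJ)/def2-SVP in the gas phase stands at 1.3 kcal/mol above the complex of the two partners; C6-C4 is 2.75 Å long (bond order 0.06), C6-C8 is 2.87 Å long (0.07).

How many stages are there? The blind forecast that the path would run in one stage holds: the path has a single stage.

Where does the transition state lie? The transition state lies at 33% of the stretch of the path in which the bonds change.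

How high is the saddle? The calculation gives a barrier in electronic energy above the complex of the two partners at ωB97M-V/def2-TZVP//B3LYP-D3(BJ)/def2-SVP in the gas phase that comes to 5.7 kcal/mol. The path itself has a barrier in electronic energy above the complex of the two partners at B3LYP-D3(BJ)/def2-SVP in the gas phase that comes to 3.1 kcal/mol. The blind forecast of 8.0 kcal/mol for the barrier in electronic energy above the complex of the two partners at B3LYP-D3(BJ)/def2-SVP in the gas phase came out 4.9 kcal/mol too high.

The blind forecast that the transition state would be early holds: the two forming bonds have made 21% of their change in bond order at the transition state, on average: by that measure (under 40% early, over 60% late) it is early; where it lies on the way, in per cent of the stretch, is another measure.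

How do C6-C4 and C6-C8 compare at the saddle? At the transition state, C6-C4 and C6-C8 are about equally far along. As to the sequence, the blind forecast that C6-C8 would change before C6-C4 along the path has the numbers leaning against it: they put C6-C4 ahead late in the stretch, though not by enough on every measure for a firm call.

Then C6-C4 and C6-C8 once more: 98% into the stretch of the path in which the bonds change, the electronic energy at B3LYP-D3(BJ)/def2-SVP in the gas phase stands at 45.4 kcal/mol below the complex of the two partners; C6-C4 is 1.45 Å long (bond order 1.01), C6-C8 is 1.63 Å long (0.89).

The point at 98% of that stretch is not the path's end: its energy stands 24.9 kcal/mol above the minimum at the product end of the path. The step has a reaction energy of -70.3 kcal/mol in electronic energy between the minima at the two ends of the path at B3LYP-D3(BJ)/def2-SVP in the gas phase.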